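`COC(=O)[C:7]1=[CH:1][C:6](=O)[C:8](=[O:2])[N:5]1C`

How does exchanging the methoxycarbonyl group on C7 for a tert-butyl group alter the barrier for loss of carbon monoxide, comparing `COC(=O)[C:7]1=[CH:1][C:6](=O)[C:8](=[O:2])[N:5]1C` with `CN1C(=O)C(=O)C=C1C(C)(C)C`?

Both rings as drawn carry a methyl group on N5, two adjacent carbonyl carbons C6 and C8, and a double bond between C1 and C7. The varied group sits directly on C7, which is bonded to N5 and C1; the carbonyl carbon C8 stands on the other side of N5. In the reaction N5-C8 and C8-C6 break, and C8 leaves with O2 as carbon monoxide. N5-C7 rises to a double bond, C1-C7 drops to a single bond, and C6-C1 rises to a double bond, giving an open chain with a ketene end at C6, while C8-O2 rises to a triple bond. C7 keeps its neighbours, and the varied group stands on it, one atom from N5.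

The forecaster pictured the nitrogen lone pair turning from C8 toward C7 in the transition state. It expected the ester group to take up part of that density and to stabilize the growing chain of ester, imine and ketene. The forecaster argued that the ester would also drain donation from N5 in the reactant and weaken N5-C8. The tert-butyl group was expected to offer no such conjugation. The forecaster concluded that the methoxycarbonyl member should have the lower barrier, and it expected a definite gap between the two members.

The level is ωB97M-V/def2-TZVP//B3LYP-D3(BJ)/def2-SVP in the gas phase and the energies are given in electronic energy, unless something else is named; a barrier is counted from the reactant at its lowest located minimum. The blind forecast that the methoxycarbonyl member would have the lower barrier holds: the barrier in electronic energy above the reactant at its lowest located minimum at ωB97M-V/def2-TZVP//B3LYP-D3(BJ)/def2-SVP in the gas phase for the tert-butyl member, 46.4 kcal/mol, is higher than that for the methoxycarbonyl member, 43.6 kcal/mol. On the size of the gap, the blind forecast of 3.0 kcal/mol for the gap by which the methoxycarbonyl member would lie below the other, both barriers taken in electronic energy above the reactant at its lowest located minimum at ωB97M-V/def2-TZVP//B3LYP-D3(BJ)/def2-SVP in the gas phase, came out 0.2 kcal/mol too large, which counts as a hit. Going from the methoxycarbonyl member to the tert-butyl member, the barrier in electronic energy above the reactant at its lowest located minimum at ωB97M-V/def2-TZVP//B3LYP-D3(BJ)/def2-SVP in the gas phase of the tert-butyl member lies 2.8 kcal/mol above that of the methoxycarbonyl member. For comparison, the barrier in electronic energy above the reactant at its lowest located minimum at B3LYP-D3(BJ)/def2-SVP in the gas phase for the tert-butyl member, 47.7 kcal/mol, is higher than that for the methoxycarbonyl member, 44.6 kcal/mol.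

At N5-C8, the breaking bond on the atom next to C7, N5-C8 at the transition state of the methoxycarbonyl member, 2.07 Å, is shorter than that bond at the transition state of the tert-butyl member, 2.11 Å. The other breaking bond is C8-C6, where C8-C6 at the transition state of the tert-butyl member, 2.37 Å, is longer than that bond at the transition state of the methoxycarbonyl member, 2.27 Å. Bond orders are Wiberg bond orders in the IAO basis, at B3LYP-D3(BJ)/def2-SVP. Across the two breaking bonds, the two members are about the same in the mean share of their change in bond order that the two breaking bonds have made and the synchronicity, all at the transition state. On the position along the path, the transition state is late in both members. The step ends in the open-chain product and carbon monoxide, where the reaction energy in electronic energy between the separate, relaxed molecules of the two sides at ωB97M-V/def2-TZVP//B3LYP-D3(BJ)/def2-SVP in the gas phase for the tert-butyl member, 35.2 kcal/mol, is higher than that for the methoxycarbonyl member, 29.7 kcal/mol.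

Does the C8-C6 distance at the transition state go along with the barrier here?

In this pair the lower barrier in electronic energy above the reactant at its lowest located minimum at ωB97M-V/def2-TZVP//B3LYP-D3(BJ)/def2-SVP in the gas phase goes with the shorter C8-C6 distance at the transition state.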